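The forecaster saw the drawn structures and the list of bonds that change, and it saw no number from the calculation. The reaction on the page is `CC(=O)[C:1](=[O:9])[NH2:2].O[CH2:7][CH2:5][OH:4]>>CC(=O)[C:1]([OH:9])([NH2:2])[CH2:7]O.[O:4]=[CH2:5]`. Partner A is `O[CH2:7][CH2:5][OH:4]`, which bears H4, O4, C5 and C7, and partner B is `CC(=O)[C:1]([NH2:2])=[O:9]`, which bears C1, N2 and O9.

Start with what the drawing shows. Partner A is a two-carbon chain with a hydroxyl group on each end: C7 and C5 are joined, and H4 is bonded to O4 on C5. In partner B, C1 is double-bonded to O9 and single-bonded to N2 and to the acetyl carbon. On the product side C7 is bonded to C1, the former H4 is bonded to O9, and C5 and O4 have left as `[CH2:5]=[O:4]`. So two bonds form, C7-C1 and H4-O9, and two break, C7-C5 and O4-H4. C5-O4 rises to a double bond and C1-O9 drops to a single bond. Six atoms, H4, O4, C5, C7, C1 and O9, make up the ring of the transition state, and C1-N2 lies outside it.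

The forecaster pictured a single cyclic transfer. It reasoned that the main cost would lie in cleaving a strong carbon-carbon bond while the new bond to C1 would still be partly made. It reasoned that the amino group would make C1 a poor electrophile. The forecaster thought that the hydrogen would have to move as a nearly neutral atom with no base at hand. The forecaster inferred a figure for the barrier from these costs. The forecaster argued that turning the carbonyl carbon C1 into a tetrahedral carbon should cost energy overall, and that this should push the transition state toward the product side. It judged that the cyclic, synchronous character should keep the transition state near the middle. The new C7-C1 bond was expected to be long at the saddle point. The hydrogen was expected to be nearly shared between O4 and O9. The forecaster concluded that the transition state would be central.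

Now the calculation. The level is ωB97M-V/def2-TZVP//B3LYP-D3(BJ)/def2-SVP in the gas phase and the energies are given in electronic energy, unless something else is named; a barrier is counted from the separated molecules. For the climb, a first figure is a 61.6 kcal/mol barrier in electronic energy above the separated molecules at B3LYP-D3(BJ)/def2-SVP in the gas phase. The second figure is a 75.4 kcal/mol barrier in electronic energy above the separated molecules at ωB97M-V/def2-TZVP//B3LYP-D3(BJ)/def2-SVP in the gas phase. The blind forecast of 55.0 kcal/mol for the barrier in electronic energy above the separated molecules at ωB97M-V/def2-TZVP//B3LYP-D3(BJ)/def2-SVP in the gas phase came out 20.4 kcal/mol too low.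

Splitting the saddle point into its two partners shows where the energy goes: the 140.3 kcal/mol of electronic energy to distort partner A, the 16.8 kcal/mol of electronic energy to distort partner B and the electronic interaction energy of -95.5 kcal/mol between them add up to the barrier of 61.6 kcal/mol in electronic energy above the separated molecules at B3LYP-D3(BJ)/def2-SVP in the gas phase. For the whole step the calculation has a reaction energy of 18.6 kcal/mol in electronic energy between the separate, relaxed molecules of the two sides at ωB97M-V/def2-TZVP//B3LYP-D3(BJ)/def2-SVP in the gas phase.

Next, the geometry, beginning with the new carbon-carbon bond. The optimised path has C7-C1 at 1.55 Å at the product end of the path and C7-C1 at 2.37 Å at the transition state. The forecast of 2.15 Å for C7-C1 came out 0.22 Å too short.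

The hydrogen on its way to the carbonyl oxygen comes next, with H4-O9 at 0.98 Å at the product end of the path and H4-O9 at 1.02 Å at the transition state. The forecast of 1.25 Å for H4-O9 came out 0.23 Å too long.

The two bonds that break start from C7-C5 at 1.54 Å at the reactant end of the path and O4-H4 at 0.98 Å. The saddle point has C7-C5 at 2.43 Å at the transition state and O4-H4 at 1.50 Å.

That leaves the question of how far each bond has come. For this, bond orders are Wiberg bond orders in the IAO basis and charges are IAO charges, at B3LYP-D3(BJ)/def2-SVP. Read this way, the bond order of H4-O9 at the transition state, 0.67, is larger than that of C7-C1, 0.29. For the carbon-carbon pair, C7-C1 has covered 31% of the way to its product bond order at the transition state, and C7-C5 has covered 74% of the way to its product bond order. For the hydrogen, H4-O9 has covered 81% of the way to its product bond order, and O4-H4 has covered 83% of the way to its product bond order. Along the path, along the path O4-H4 and H4-O9 change together. Over the whole ring, the four forming and breaking bonds have made 67% of their change in bond order on average at the transition state. The blind forecast that the transition state would be central does not hold: the transition state is late.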